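At the reactant end of the path, before any bond has started to change, there are two molecules, not yet joined, and the whole step, drawn with labels on its reacting atoms, runs `C/[N:1]=[N+:5](\C)[N-:9]c1ccc(F)cc1.Cl[C:3]#[CH:6]>>C[N:1]1[N:5](C)[N:9](c2ccc(F)cc2)[CH:6]=[C:3]1Cl`. As drawn, from left to right, this step is a 1,3-dipolar cycloaddition of an azimine to an alkyne.

Take the azimine, `C/[N:1]=[N+:5](\C)[N-:9]c1ccc(F)cc1`, atom by atom. It is an open chain of three nitrogen atoms, N1, N5 and N9. N1 carries a methyl group and is drawn with a double bond to N5. N5, the middle atom of the chain, carries another methyl group and the formal positive charge. N9 carries the formal negative charge, is drawn with a single bond to N5, and bears a phenyl ring. That ring has a fluorine atom on the carbon opposite the one attached to N9. So the two ends of the chain bear different groups: a methyl group on N1, the fluorophenyl group on N9.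

The alkyne, `[CH:6]#[C:3]Cl`, has two different ends as well. C3 bears a chlorine atom, C6 bears a hydrogen atom, and C3-C6 is drawn as a triple bond.

Now read across the arrow. Two bonds form, N1-C3 and N9-C6, and each joins a nitrogen to a carbon. So the methyl-bearing end of the chain meets the chlorine-bearing carbon, and the aryl-bearing end meets the hydrogen-bearing carbon. No bond breaks as drawn. N1-N5 drops to a single bond, and C3-C6 goes from a triple bond to a double bond. N5-N9 is drawn single on both sides of the arrow. N5 takes on no new partner: it keeps its methyl group and its two nitrogen neighbours.

The product, `C[N:1]1[C:3](Cl)=[CH:6][N:9](c2ccc(F)cc2)[N:5]1C`, is a ring of five atoms: N1, N5, N9, C6 and C3, with three nitrogens in a row and two carbons closing the loop. No atom in it carries a formal charge. Each ring nitrogen still bears its group, methyl on N1 and N5, fluorophenyl on N9. C3 keeps its chlorine and C6 its hydrogen, and C3-C6 is the one double bond of the ring. At the saddle point, the reacting atoms form a ring of five atoms.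

A bond's progress is the share made of its change in Wiberg bond order from end to end of the path; the energies, electronic, in the gas phase, at B3LYP-D3(BJ)/def2-SVP, count from the complex of the two partners. The barrier comes to 18.1 kcal/mol, the reaction energy to -47.3 kcal/mol. At the saddle point N1-C3 measures 2.08 Å (bond order 0.37) and N9-C6 measures 2.24 Å (bond order 0.29). On the mean the two forming bonds have come 31% of their way at the saddle point; the 158 steps of its class computed alike show a median of 30%, eight of ten between 28% and 32%: this step lies at the upper edge of that span, within a point of its end. Cut in two at their median reaction energy, -51.5 kcal/mol, these steps stand so: the more downhill half has its saddle points at a median of 29%, the other half at 30%: within a point of each other: in this class the two halves do not part; this step is of the less downhill half. Three classes, computed alike and ordered by their median reaction energies, each with that median and, behind it, the median of how far the bonds have come at its saddle points: this step's class, 158 steps: -51.5 kcal/mol, 30%; a 1,3-dipolar cycloaddition of an azide to an alkene, 434 steps: -21.0 kcal/mol, 35%; a four-electron ring opening of a 1-azetine, 284 steps: -6.2 kcal/mol, 46%. In this step's class the bonds have come within 2 points of the class's median in eight of ten or more of the steps: so much to allow for on a next step of the class.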